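`O=[S@@:5]1[O:6][CH2:7][CH:8]=[CH:4][C@@H:1]1c1ccccn1`

Note to self: one saddle point, many barriers. Start with the drawing. C1 carries a pyridyl group, attached through the ring carbon next to nitrogen, and C1 is bonded to S5 and C4. S5 holds a doubly bonded oxygen and is joined to the ring oxygen O6. O6 sits on the methylene carbon C7, and C7 is bonded to C8. C8 and C4 share the ring's double bond. That closes a ring of six atoms: C1, S5, O6, C7, C8, C4.

The step as drawn: `O=[S@@:5]1[O:6][CH2:7][CH:8]=[CH:4][C@@H:1]1c1ccccn1>>O=[S:5]=[O:6].c1ccc(/[CH:1]=[CH:4]/[CH:8]=[CH2:7])nc1`.

The step drawn here, read from left to right, is a retro-hetero-Diels-Alder loss of sulfur dioxide from a sultine to a diene.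

In the drawing, C1-S5 and C7-O6 break, and C4-C8 drops to a single bond. C1-C4, C8-C7 and O6-S5 each rise to a double bond. The transition state is endo, with the reacting atoms in a ring of six.

From the structures, one would expect the pyridyl group on C1 to steady the new conjugated diene, which should pull the barrier down. The forecaster judged the C7-O6 bond to be relatively strong, which should hold the barrier up. The forecaster reasoned that trading the two breaking bonds for new pi bonds should cost electronic energy. It reasoned that releasing sulfur dioxide and a conjugated diene should pay back part of that cost, and that the step should still end on the uphill side.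

How high is the barrier, and in which kind of energy? Unless something else is named, an energy here is an electronic energy at ωB97M-V/def2-TZVP on geometries from B3LYP-D3(BJ)/def2-SVP in the gas phase, and a barrier is counted from the reactant at its lowest located minimum.

Start from the bare electronic energy, where the calculation has a 23.8 kcal/mol barrier in electronic energy above the reactant at its lowest located minimum at ωB97M-V/def2-TZVP//B3LYP-D3(BJ)/def2-SVP in the gas phase. The blind forecast of 26.0 kcal/mol for the barrier in electronic energy above the reactant at its lowest located minimum at ωB97M-V/def2-TZVP//B3LYP-D3(BJ)/def2-SVP in the gas phase came out 2.2 kcal/mol too high.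

Adding zero-point energy brings a 22.0 kcal/mol barrier in electronic energy with zero-point energy above the reactant at its lowest located minimum at ωB97M-V/def2-TZVP//B3LYP-D3(BJ)/def2-SVP in the gas phase. Enthalpy comes next, with a 22.3 kcal/mol barrier in enthalpy above the reactant at its lowest located minimum at ωB97M-V/def2-TZVP//B3LYP-D3(BJ)/def2-SVP in the gas phase. Free energy gives a 21.6 kcal/mol barrier in free energy (harmonic, 1 atm) above the reactant at its lowest located minimum at ωB97M-V/def2-TZVP//B3LYP-D3(BJ)/def2-SVP in the gas phase. Switching the standard state gives a 21.6 kcal/mol barrier in free energy (harmonic, 1 M) above the reactant at its lowest located minimum at ωB97M-V/def2-TZVP//B3LYP-D3(BJ)/def2-SVP in the gas phase.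

Now the soft vibrations. The treatment of low modes after Grimme gives each vibration an entropy between that of a harmonic oscillator and that of a free rotor, closer to the rotor the softer the vibration, while zero-point energy and enthalpy stay harmonic. That treatment yields a 21.7 kcal/mol barrier in free energy (low modes after Grimme, 1 atm) above the reactant at its lowest located minimum at ωB97M-V/def2-TZVP//B3LYP-D3(BJ)/def2-SVP in the gas phase. Its version with the other standard state yields a 21.7 kcal/mol barrier in free energy (low modes after Grimme, 1 M) above the reactant at its lowest located minimum at ωB97M-V/def2-TZVP//B3LYP-D3(BJ)/def2-SVP in the gas phase.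

Next, keep the geometries and swap the method. The barrier in electronic energy above the reactant at its lowest located minimum in the gas phase, always with the saddle point and the minima on both sides as optimised at B3LYP-D3(BJ)/def2-SVP, comes to 18.4 kcal/mol at B3LYP-D3(BJ)/def2-SVP, 17.4 kcal/mol at B3LYP/6-31G(d), 19.7 kcal/mol at PBE0-D3(BJ)/def2-TZVP and 23.8 kcal/mol at ωB97M-V/def2-TZVP. Going from B3LYP-D3(BJ)/def2-SVP to B3LYP/6-31G(d)//B3LYP-D3(BJ)/def2-SVP, in electronic energy in the gas phase, moves the barrier, counted from the reactant at its lowest located minimum, by 1.0 kcal/mol, which counts as about the same. Going from B3LYP-D3(BJ)/def2-SVP to PBE0-D3(BJ)/def2-TZVP//B3LYP-D3(BJ)/def2-SVP, in electronic energy in the gas phase, raises the barrier, counted from the reactant at its lowest located minimum, by 1.3 kcal/mol.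

Solvent comes last, each medium with two continuum models. Going from the gas phase to a conductor-like polarizable continuum model of acetonitrile at B3LYP-D3(BJ)/def2-SVP, in electronic energy, lowers the barrier, counted from the reactant at its lowest located minimum, by 1.2 kcal/mol, and going from the gas phase to the SMD (solvation model based on density) continuum model of acetonitrile at B3LYP-D3(BJ)/def2-SVP, in electronic energy, lowers the barrier, counted from the reactant at its lowest located minimum, by 1.2 kcal/mol. For the other solvent, going from the gas phase to a conductor-like polarizable continuum model of toluene at B3LYP-D3(BJ)/def2-SVP, in electronic energy, moves the barrier, counted from the reactant at its lowest located minimum, by 0.6 kcal/mol, which counts as about the same, and going from the gas phase to the SMD (solvation model based on density) continuum model of toluene at B3LYP-D3(BJ)/def2-SVP, in electronic energy, moves the barrier, counted from the reactant at its lowest located minimum, by 0.6 kcal/mol, which counts as about the same.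

Finally, where the step leads. The step has a reaction energy in electronic energy between the minima at the two ends of the path at B3LYP-D3(BJ)/def2-SVP in the gas phase that comes to 6.6 kcal/mol. It also has a reaction energy in electronic energy between the minima at the two ends of the path at ωB97M-V/def2-TZVP//B3LYP-D3(BJ)/def2-SVP in the gas phase that comes to 4.6 kcal/mol. It likewise has a reaction energy in electronic energy between the separate, relaxed molecules of the two sides at ωB97M-V/def2-TZVP//B3LYP-D3(BJ)/def2-SVP in the gas phase that comes to 5.9 kcal/mol. The blind forecast of 4.0 kcal/mol for the reaction energy in electronic energy between the separate, relaxed molecules of the two sides at ωB97M-V/def2-TZVP//B3LYP-D3(BJ)/def2-SVP in the gas phase came out 1.9 kcal/mol too low, which counts as a hit.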